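`[H]/N=[C:5](/N)[CH2:4][O:7][CH:2]=O`

The ring of four reacting atoms at the saddle point runs from C5 to C2, on to O7, on to C4 and back to C5, and it belongs to this reaction: `[H]/N=[C:5](/N)[CH2:4][O:7][CH:2]=O>>[O:7]=[CH2:4].[H]/N=[C:5](/N)[CH:2]=O`. Sorted by what happens to the bonds, this step stands with steps that start from one molecule, from two public data sets, recomputed at one level, in which likewise a carbon-carbon bond forms, a carbon-carbon bond breaks, a carbon-oxygen bond breaks and a carbon-oxygen single bond becomes a double bond. Of a structure only the changing bonds, and which of them have an atom in common, decide on membership; 10 non-hydrogen atoms is the largest member's size.

The starting material `[H]/N=[C:5](/N)[CH2:4][O:7][CH:2]=O` is a formate ester with an amidine at the far end of its alcohol part. The amidine carbon is C5: it carries an amino group and a doubly bonded nitrogen that bears one hydrogen, and its third bond runs to C4. C4 is a methylene carbon with two hydrogens, and it is bonded to the ester oxygen O7. O7 is bonded to C2, the formyl carbon, which bears one hydrogen and a doubly bonded oxygen. Four bonds change in this one step, and all four lie around the ring of reacting atoms. C4-C5 breaks and C2-O7 breaks. C4-O7 rises to a double bond, and C4 and O7 leave as formaldehyde, `C=O`. C5-C2 forms, and the second product, `[H]/N=C(/N)C=O`, has its formyl group standing directly on the amidine carbon.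

Both barriers count from the minimum at the reactant end of the path, at B3LYP-D3(BJ)/def2-SVP in the gas phase, with geometries and harmonic frequencies of that level; in this class one molecule passes through the saddle point. The zero-point energy is the vibrational energy left at absolute zero; the saddle point's share less the starting point's is added to the electronic barrier. In electronic energy the barrier is 85.9 kcal/mol, with zero-point energy 82.3 kcal/mol: this step's correction comes to -3.6 kcal/mol. The class is counted over 101 steps: their median correction is -3.2 kcal/mol, and four in five of them fall between -4.4 kcal/mol and -2.2 kcal/mol; the step told here lies inside that range. With 3.2 kcal/mol taken off, the electronic barrier met the barrier with zero-point energy within 1.2 kcal/mol in at least four of five counted steps; the same serves for a further step of the class. 85.9 kcal/mol less 3.2 kcal/mol leaves 82.7 kcal/mol; computed: 82.3 kcal/mol; the gap, 0.4 kcal/mol, lies inside the margin.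

How often such an estimate holds was counted on some computed cases of the class; for further cases it may hold less often.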